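What does this molecule do, and how much does the barrier for that step depend on the level of theory?

Let's begin with the drawing: `C[N+:10](=[CH2:3])[CH-:5]/[C:1](C)=[C:2](/F)[CH3:9]>>C[N:10]([CH3:3])/[CH:5]=[C:1](/C)[C:2](F)=[CH2:9]`. On the left, N10 carries a methyl group, a double bond to the methylene carbon C3 and a single bond to C5. N10 bears the formal positive charge and C5 the formal negative one. C5 is joined to C1, which holds a methyl group and a double bond to C2. C2 carries the fluorine and the methyl carbon C9, and H9 is bonded to C9.

As drawn, from left to right, this step is a [1,6] shift of hydrogen from a methyl group, cis to the dipole on the far carbon of the vinyl group, to the methylene end of a vinyl azomethine ylide, giving an N-methyl-1-aminodiene.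

Compare the two sides and you can read off the changes. H9-C3 forms and H9-C9 breaks. C9-C2 rises to a double bond, and so does C1-C5. C2-C1 drops to a single bond, and N10-C3 drops to a single bond as well, which leaves C3 as a second methyl group on nitrogen.

The saddle point and the minima on both sides were optimised at B3LYP-D3(BJ)/def2-SVP. Every other level here is a single point on those geometries. So there are three things to ask. How high is the barrier at the geometry's own level? What does each of the other levels give? And how large is each shift against the geometry's own level?

Unless something else is named, an energy here is an electronic energy at B3LYP-D3(BJ)/def2-SVP in the gas phase and a barrier is counted from the reactant at its lowest located minimum.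

The starting figure is a barrier of 3.9 kcal/mol above the reactant at its lowest located minimum, in electronic energy at B3LYP-D3(BJ)/def2-SVP in the gas phase. Changing only the basis set brings a barrier of 6.0 kcal/mol above the reactant at its lowest located minimum, in electronic energy at B3LYP-D3(BJ)/def2-TZVP//B3LYP-D3(BJ)/def2-SVP in the gas phase. The next single point uses a different functional and gives a barrier of 5.0 kcal/mol above the reactant at its lowest located minimum, in electronic energy at M06-2X/6-31G(d)//B3LYP-D3(BJ)/def2-SVP in the gas phase. The one after it keeps that functional, changes the basis set and gives a barrier of 6.7 kcal/mol above the reactant at its lowest located minimum, in electronic energy at M06-2X/6-311+G(d,p)//B3LYP-D3(BJ)/def2-SVP in the gas phase. The last single point uses a third functional and gives a barrier of 7.1 kcal/mol above the reactant at its lowest located minimum, in electronic energy at ωB97M-V/def2-TZVP//B3LYP-D3(BJ)/def2-SVP in the gas phase.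

Now the reaction energies, in the same order of levels. The calculation has a -23.6 kcal/mol reaction energy between the reactant and the product, each at its lowest located minimum, in electronic energy at B3LYP-D3(BJ)/def2-SVP in the gas phase. Next stands a -22.6 kcal/mol reaction energy between the reactant and the product, each at its lowest located minimum, in electronic energy at B3LYP-D3(BJ)/def2-TZVP//B3LYP-D3(BJ)/def2-SVP in the gas phase. Then comes a -27.4 kcal/mol reaction energy between the reactant and the product, each at its lowest located minimum, in electronic energy at M06-2X/6-31G(d)//B3LYP-D3(BJ)/def2-SVP in the gas phase. Its neighbour is a -25.6 kcal/mol reaction energy between the reactant and the product, each at its lowest located minimum, in electronic energy at M06-2X/6-311+G(d,p)//B3LYP-D3(BJ)/def2-SVP in the gas phase. The series closes with a -26.1 kcal/mol reaction energy between the reactant and the product, each at its lowest located minimum, in electronic energy at ωB97M-V/def2-TZVP//B3LYP-D3(BJ)/def2-SVP in the gas phase.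

That leaves your question about the size of the shifts. Take the change of basis set first: set against B3LYP-D3(BJ)/def2-SVP, B3LYP-D3(BJ)/def2-TZVP//B3LYP-D3(BJ)/def2-SVP raises the barrier, counted from the reactant at its lowest located minimum, by 2.1 kcal/mol; both barriers are in electronic energy in the gas phase. Then the second functional, with its own basis set: set against B3LYP-D3(BJ)/def2-SVP, M06-2X/6-311+G(d,p)//B3LYP-D3(BJ)/def2-SVP raises the barrier, counted from the reactant at its lowest located minimum, by 2.8 kcal/mol; both barriers are in electronic energy in the gas phase. And the third: set against B3LYP-D3(BJ)/def2-SVP, ωB97M-V/def2-TZVP//B3LYP-D3(BJ)/def2-SVP raises the barrier, counted from the reactant at its lowest located minimum, by 3.2 kcal/mol; both barriers are in electronic energy in the gas phase.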